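`C/[N:9]=[N+:8](\C)[N-:6]C(=O)C(F)(F)F.N#CC[C:1]#[CH:7]`

What does one group on N6 do to the barrier of this ring closure? Let us draw the trifluoroacetyl member: `C/[N:9]=[N+:8](\C)[N-:6]C(=O)C(F)(F)F.N#CC[C:1]#[CH:7]>>C[N:9]1[N:8](C)[N:6](C(=O)C(F)(F)F)[C:1](CC#N)=[CH:7]1`. The ethyl member carries the same alkyne and the same two methyl groups: `CC[N-:6]/[N+:8](C)=[N:9]/C.N#CC[C:1]#[CH:7]>>CC[N:6]1[N:8](C)[N:9](C)[CH:7]=[C:1]1CC#N`.

Reading the drawings, we see a chain of three nitrogens, N9, N8 and N6, with a positive charge on N8 and a negative one on N6. Across from it lies the triple bond C1-C7, with the cyanomethyl group on C1 and a hydrogen on C7. N9-C7 forms, N6-C1 forms, and a ring of five atoms closes. N9-N8 drops to a single bond, and C7-C1 ends up as a double bond in the ring.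

The one thing we have changed is the group on N6, trifluoroacetyl against ethyl. That group sits directly on an atom that gains a bond. N9, at the other end of the chain, is two bonds away from N6.

That leaves us three questions. How high is each barrier? Do the two new bonds keep pace with each other in both members? And what charge does N9 carry at the transition state?

Let us take the energies now: the level is ωB97M-V/def2-TZVP//B3LYP-D3(BJ)/def2-SVP in the gas phase, the energies are given in electronic energy and a barrier is counted from the separated molecules, unless something else is named. With the group on N6 exchanged, from the trifluoroacetyl member to the ethyl member the barrier in electronic energy above the separated molecules at ωB97M-V/def2-TZVP//B3LYP-D3(BJ)/def2-SVP in the gas phase goes up by 6.5 kcal/mol, from 8.7 kcal/mol to 15.2 kcal/mol.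

Next we look into each transition state, and bond orders are Wiberg bond orders in the IAO basis and charges are IAO charges, at B3LYP-D3(BJ)/def2-SVP. We begin with N6-C1, the bond at the changed atom, and ask how it stands against N9-C7. N9-C7 and N6-C1 are about equally far along at the transition state of the trifluoroacetyl member. Turning to ethyl, N9-C7 and N6-C1 are about equally far along at the transition state of the ethyl member.

How evenly do the bonds change? The synchronicity at the transition state of the ethyl member, 0.99, is larger than that at the transition state of the trifluoroacetyl member, 0.92. As for the place on the path, the transition state is early in both members, and the two members are about the same in the mean share of their change in bond order that the two forming bonds have made, the charge on N6 and the charge on C7, all at the transition state.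

Where does each step end? The reaction energy in electronic energy between the separate, relaxed molecules of the two sides at ωB97M-V/def2-TZVP//B3LYP-D3(BJ)/def2-SVP in the gas phase for the trifluoroacetyl member, -64.8 kcal/mol, is lower than that for the ethyl member, -56.6 kcal/mol.

Now we walk along the reacting atoms. C1 is the carbon that bonds to N6, and the charge on C1 at the transition state of the ethyl member, -0.06 e, is more negative than that at the transition state of the trifluoroacetyl member, 0.00 e. N9 is the nitrogen that bonds to C7, and the charge on N9 at the transition state of the trifluoroacetyl member, -0.18 e, is more positive than that at the transition state of the ethyl member, -0.23 e.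

Does the charge on N9 go along with the barrier in this pair?

In this pair the lower barrier in electronic energy above the separated molecules at ωB97M-V/def2-TZVP//B3LYP-D3(BJ)/def2-SVP in the gas phase goes with the less negative charge on N9 at the transition state.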